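What bonds change in the step `CS[C:8]([O:9][CH2:5][C:4](c1ccco1)=[CH2:7])=[S:6]>>CS[C:8](=[O:9])[S:6][CH2:7][C:4](c1ccco1)=[CH2:5]`, and how high is its barrier? On the left, C8 carries three groups: the methylthio group, the doubly bonded sulfur S6 and the oxygen O9. O9 is bonded to the methylene carbon C5, and C5 to C4. C4 is an alkene carbon: it bears the furan ring, attached through the ring carbon next to the furan oxygen, and it is doubly bonded to the terminal methylene carbon C7. The step drawn here, read from left to right, is a concerted [3,3] rearrangement of an O-allylic thiono compound to the S-allylic thiolo compound. The new sigma bond is S6-C7, which forms between the sulfur and the terminal methylene carbon, and O9-C5 breaks. Around C8, C8-O9 rises to a double bond and S6-C8 drops to a single bond. In the three-carbon unit, C4-C7 drops to a single bond and C5-C4 rises to a double bond. New in the product is a carbonyl group at C8, which now bears two sulfur atoms, the methylthio sulfur and S6. C7 is now a methylene carbon between S6 and C4, and C5 is the terminal methylene carbon. Counted from the reactant at its lowest located minimum: electronic energies, gas phase, geometries from B3LYP-D3(BJ)/def2-SVP throughout. The transition state computed for this step is a boat. The barrier of this step: 29.4 kcal/mol at B3LYP/def2-SVP; 24.3 kcal/mol at B3LYP-D3(BJ)/def2-SVP; the move, -5.1 kcal/mol. Of its class 201 steps are computed alike: for them that move has a median of -2.2 kcal/mol, and eight of ten lie between -3.5 kcal/mol and -1.0 kcal/mol: this step lies under the lower end of that span. Take the barrier at B3LYP/def2-SVP of a next step computed alike and add the median of its class; the barrier at B3LYP-D3(BJ)/def2-SVP should lie within 1.3 kcal/mol of that: eight of ten or more of the counted steps lay inside. This step's own barriers, 29.4 kcal/mol at B3LYP/def2-SVP and 24.3 kcal/mol at B3LYP-D3(BJ)/def2-SVP, differ by 5.1 kcal/mol; the sum with the median, 27.2 kcal/mol, is 2.9 kcal/mol off, outside the allowance. This step is itself among the 201 steps counted.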